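As drawn, `[CH3:5][OH:8].COC[C:1](c1ccccc1Cl)=[O:6]>>[CH2:5]=[O:8].COC[C@@H:1](c1ccccc1Cl)[OH:6]` places a hydroxyl group on C5 and a carbonyl oxygen on C1. The step drawn here, read from left to right, is an uncatalysed transfer of two hydrogens from an alcohol to a carbonyl group.

The alcohol, `[CH3:5][OH:8]`, is methanol. Its C5 carries three hydrogens, one of them named H5, and is joined to O8, which carries H8. Nothing else stands on C5, which is a methyl carbon bound to one oxygen. The ketone `COC[C:1](=[O:6])c1ccccc1Cl` has C1 as its carbonyl carbon, doubly bonded to O6. Two groups flank C1. One is a methoxymethyl group, whose methylene carbon is bound directly to C1 and carries the methoxy oxygen, so an ether oxygen stands two bonds from C1. The other is a benzene ring attached through one ring carbon, with a chlorine on the neighbouring ring carbon, ortho to the point of attachment. As drawn, C1 and O6 carry no hydrogen.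

H5-C5 breaks and H5-C1 forms, so H5 ends on carbon again, now on the ketone's carbonyl carbon. O8-H8 breaks and H8-O6 forms, so H8 ends on oxygen again, now on the carbonyl oxygen. Beside these four changes, C5-O8 rises to a double bond and C1-O6 drops to a single bond.

The products are formaldehyde, `[CH2:5]=[O:8]`, and the secondary alcohol `COC[C@H:1]([OH:6])c1ccccc1Cl`. In formaldehyde C5 bears two hydrogens and a double bond to O8. In the alcohol C1 bears the former H5 and a hydroxyl group made of O6 and the former H8, and it is a stereocentre, drawn as one configuration.

Counted from the separated molecules; in this class two molecules meet at the saddle point; all at B3LYP-D3(BJ)/def2-SVP, geometries and harmonic frequencies too, as ideal gases at 298.15 K and 1 atm each. Added here are the changes in zero-point energy and thermal enthalpy and the entropy term, which is minus the temperature times the change in entropy. A correction of +8.7 kcal/mol leads from 22.4 kcal/mol in electronic energy to 31.1 kcal/mol in free energy. Two molecules become one unit at the saddle point, so free motion turns into vibration: the entropy term alone comes to +12.5 kcal/mol. In the 91 reactions counted for this class the median correction is +9.7 kcal/mol, four in five from +8.9 kcal/mol to +10.4 kcal/mol; here it lies under that range. A margin of 0.8 kcal/mol around the electronic barrier plus 9.7 kcal/mol took in at least four in five of these reactions: keep it for a further reaction. For this reaction the sum is 32.1 kcal/mol, the computed barrier 31.1 kcal/mol: a gap of 1.0 kcal/mol, outside the margin. With the geometries unchanged, a better level, ωB97M-V/def2-TZVP, gives this step an electronic barrier of 31.4 kcal/mol.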